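Let us start at the board with the ring of atoms in which the bonds change, and write the step out in full so that we can walk round it: `CC[C:6]([C:2](C)=[CH2:8])=[CH2:9].FC(F)[CH:1]=[O:4]>>CC[C:6]1=[C:2](C)[CH2:8][O:4][C@@H:1](C(F)F)[CH2:9]1`. At the saddle point the reacting atoms form a ring of six: C9, C6, C2, C8, O4 and C1. The transition state has the exo shape, with the difluoromethyl group as the reference group. As drawn, from left to right, this step is a hetero-Diels-Alder reaction of a diene with a heterodienophile.

We go round the drawing atom by atom. C1 carries the difluoromethyl group and O4 is its carbonyl oxygen. C8 and C9 are the two methylene ends of the diene, C2 carries the methyl group and C6 carries the ethyl group. Two bonds form: C9-C1 closes on the carbonyl carbon, and C8-O4 closes on the oxygen. C1-O4 drops to a single bond. C9-C6 and C2-C8 each drop to a single bond, and C6-C2 rises to a double bond. As drawn, the product is a six-membered ring holding one oxygen, with the methyl and ethyl groups on its double bond.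

That much we read from the structures, and the energies are still open. How high is the barrier at the level of the geometry? What does each other level give for the barrier and for the reaction energy? What shift does each carry against the level of the geometry?

The saddle point and the minima on both sides are optimised at B3LYP-D3(BJ)/def2-SVP. Each other level we take up is a single point on those geometries. Here the level is B3LYP-D3(BJ)/def2-SVP in the gas phase, energies are told in electronic energy and a barrier is measured from the separated molecules, save where something else is named.

We begin with the level of the geometry. At the top of the board we write a barrier that comes to 11.8 kcal/mol above the separated molecules, in electronic energy at B3LYP-D3(BJ)/def2-SVP in the gas phase. Beside it goes a reaction energy of -36.2 kcal/mol between the separate, relaxed molecules of the two sides, in electronic energy at B3LYP-D3(BJ)/def2-SVP in the gas phase.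

Next on the board comes M06-2X/def2-TZVP. Under the first entry we write a barrier that comes to 19.2 kcal/mol above the separated molecules, in electronic energy at M06-2X/def2-TZVP//B3LYP-D3(BJ)/def2-SVP in the gas phase. Beside it goes a reaction energy of -35.7 kcal/mol between the separate, relaxed molecules of the two sides, in electronic energy at M06-2X/def2-TZVP//B3LYP-D3(BJ)/def2-SVP in the gas phase. In electronic energy in the gas phase, the change from B3LYP-D3(BJ)/def2-SVP to M06-2X/def2-TZVP//B3LYP-D3(BJ)/def2-SVP raises the barrier, counted from the separated molecules, by 7.4 kcal/mol.

We turn now to ωB97M-V/def2-TZVP and ask the same questions. The new line on the board carries a barrier that comes to 19.0 kcal/mol above the separated molecules, in electronic energy at ωB97M-V/def2-TZVP//B3LYP-D3(BJ)/def2-SVP in the gas phase. Its partner is a reaction energy of -35.2 kcal/mol between the separate, relaxed molecules of the two sides, in electronic energy at ωB97M-V/def2-TZVP//B3LYP-D3(BJ)/def2-SVP in the gas phase. In electronic energy in the gas phase, the change from B3LYP-D3(BJ)/def2-SVP to ωB97M-V/def2-TZVP//B3LYP-D3(BJ)/def2-SVP raises the barrier, counted from the separated molecules, by 7.2 kcal/mol.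

Then comes ωB97X-D/6-311+G(d,p), again on those geometries. We add a barrier that comes to 17.8 kcal/mol above the separated molecules, in electronic energy at ωB97X-D/6-311+G(d,p)//B3LYP-D3(BJ)/def2-SVP in the gas phase. Next to it stands a reaction energy of -35.5 kcal/mol between the separate, relaxed molecules of the two sides, in electronic energy at ωB97X-D/6-311+G(d,p)//B3LYP-D3(BJ)/def2-SVP in the gas phase. In electronic energy in the gas phase, the change from B3LYP-D3(BJ)/def2-SVP to ωB97X-D/6-311+G(d,p)//B3LYP-D3(BJ)/def2-SVP raises the barrier, counted from the separated molecules, by 6.0 kcal/mol.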